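`CO[c:3]1oc(=O)[cH:5][cH:9][cH:8]1.CS[C:2]#[CH:6]`

One position varies in this series: the group on C3. Four groups are tried there: methoxy, methyl, phenyl and trifluoromethyl. C3 belongs to a six-membered ring built from five carbons and one oxygen, and it stands next to that ring oxygen. The methoxy member starts from `COc1cccc(=O)o1`, the methyl member from `Cc1cccc(=O)o1`, the phenyl member from `O=c1cccc(-c2ccccc2)o1` and the trifluoromethyl member from `O=c1cccc(C(F)(F)F)o1`. The partner is the same in all four: `[CH:6]#[C:2]SC`, a terminal alkyne whose C2 carries the sulfur and whose C6 carries the hydrogen.

What do the four reactions share? Drawn with labels, the methoxy member runs `CO[c:3]1oc(=O)[cH:5][cH:9][cH:8]1.CS[C:2]#[CH:6]>>CO[C@@:3]12OC(=O)[C@@H:5]([CH:9]=[CH:8]1)[CH:6]=[C:2]2SC`. Two bonds form in each member: C5-C6 and C3-C2. The ring carbons C3 and C5 lie opposite each other, and the alkyne spans them. In the product, `CO[C@@:3]12[CH:8]=[CH:9][C@@H:5]([CH:6]=[C:2]1SC)C(=O)O2` for the methoxy member, C3 and C5 are joined by three bridges of two atoms each: the ring oxygen with the carbonyl carbon, C8 with C9, and C2 with C6. Within the old ring, C9-C8 rises to a double bond, while C5-C9 and C8-C3 drop to a single bond; in the alkyne, C2-C6 drops from a triple to a double bond. The carbonyl group and the sulfur stay where they were in every member.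

Where does the difference sit? The varied group is bonded directly to C3, one of the two atoms of the old ring that take up a new bond. At C5, the other such atom, all four members carry the same hydrogen. As drawn, the members fall into three groups by the atom that joins the group to C3. In the methoxy member that atom is an oxygen. In the methyl and trifluoromethyl members it is a carbon with four single bonds, bearing hydrogens in one and fluorines in the other. In the phenyl member it is a carbon of a benzene ring. The ring oxygen on C3 is common to all.

How high is the barrier? Energies are given in electronic energy at ωB97M-V/def2-TZVP//B3LYP-D3(BJ)/def2-SVP in the gas phase, unless something else is named, and a barrier is counted from the separated molecules. Set side by side, the barrier in electronic energy above the separated molecules at ωB97M-V/def2-TZVP//B3LYP-D3(BJ)/def2-SVP in the gas phase for the methyl member, 21.6 kcal/mol, is higher than that for the methoxy member, 20.3 kcal/mol. For the other pair, the barrier in electronic energy above the separated molecules at ωB97M-V/def2-TZVP//B3LYP-D3(BJ)/def2-SVP in the gas phase for the trifluoromethyl member, 22.4 kcal/mol, is higher than that for the phenyl member, 20.6 kcal/mol. Across all four, the calculation spans a range of 2.1 kcal/mol between the lowest and the highest value of the barrier in electronic energy above the separated molecules at ωB97M-V/def2-TZVP//B3LYP-D3(BJ)/def2-SVP in the gas phase in the series.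

How far along is the reaction at the saddle point, and which of the two new bonds has come further? By bond order is meant the Wiberg bond order in the IAO basis, by charge the IAO charge, at B3LYP-D3(BJ)/def2-SVP. The transition state is early in all four members. C5-C6 has made 41% of its change in bond order at the transition state of the methoxy member, and C3-C2 has made 26% of its change in bond order. At the transition state of the methoxy member, C5-C6 is further along than C3-C2. C5-C6 has made 39% of its change in bond order at the transition state of the methyl member, and C3-C2 has made 28% of its change in bond order. C5-C6 has made 41% of its change in bond order at the transition state of the phenyl member, and C3-C2 has made 26% of its change in bond order. C5-C6 has made 37% of its change in bond order at the transition state of the trifluoromethyl member, and C3-C2 has made 28% of its change in bond order.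

Which quantity changes along with the barrier from member to member? The atom to ask about is C3, which bears the varied group and takes up the new bond C3-C2. In rising order of the charge on C3 at the transition state: the trifluoromethyl member, 0.17 e; the phenyl member, 0.23 e; the methyl member, 0.26 e; the methoxy member, 0.43 e. Does the charge on C3 go along with the barrier here? Among the four members, in every pair except that of the phenyl and methyl members, the lower barrier in electronic energy above the separated molecules at ωB97M-V/def2-TZVP//B3LYP-D3(BJ)/def2-SVP in the gas phase goes with the more positive charge on C3 at the transition state.

C5, across the ring, carries a charge of its own. The optimised structures place -0.20 e on C5 at the transition state of the methoxy member and -0.17 e on C5 at the transition state of the trifluoromethyl member. On the alkyne carbon C2, the same two members show -0.27 e on C2 at the transition state of the methoxy member and -0.21 e on C2 at the transition state of the trifluoromethyl member.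

What of the step as a whole, from the two molecules to the bridged product? In rising order of the reaction energy in electronic energy between the separate, relaxed molecules of the two sides at ωB97M-V/def2-TZVP//B3LYP-D3(BJ)/def2-SVP in the gas phase: the trifluoromethyl member, -41.0 kcal/mol; the methyl member, -39.5 kcal/mol; the phenyl member, -38.1 kcal/mol; the methoxy member, -36.6 kcal/mol. Does the reaction energy go along with the barrier here? Among the four members, in every pair that differs in both, the lower barrier in electronic energy above the separated molecules at ωB97M-V/def2-TZVP//B3LYP-D3(BJ)/def2-SVP in the gas phase goes with the higher reaction energy between the separate, relaxed molecules of the two sides.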